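How much energy does this step ask for? I write it down: `C1N(Cc2cccs2)c2c([c:9]([O-:3])nc(n2)N)N1.C[CH2:7][Br:5]>>c1(N)n[c:9]([O:3][CH2:7]C)c2NCN(c2n1)Cc1cccs1.[Br-:5]`. As drawn, the step is a displacement of halide from an alkyl halide by an aryloxide.

I read the structures. The substrate has two fused rings, one six-membered and one five-membered. C9 sits in the six-membered ring, bonded to one ring nitrogen and to a ring-fusion carbon. C9 bears O3, and O3 carries the formal negative charge. An amino group sits on the carbon between the two ring nitrogens. One nitrogen of the five-membered ring bears a methylene group linked to a thiophene ring. In the bromoethane, C7 is a methylene carbon with a methyl group and Br5 on it.

Now the bonds. O3-C7 forms. C7-Br5 breaks. C9-O3 is drawn on both sides. On the right the formal negative charge sits on bromide, and the large molecule is neutral.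

That leaves me four questions. How far apart are O3, C7 and Br5 at the saddle? How do those three atoms line up? How far has each bond changed? Which partner gives electrons?

I take the outer pictures as my reference. I note C7-Br5 at 1.98 Å at the path's start and O3-C7 measuring 1.46 Å at the product end of the path.

Now the picture between them. It shows lengths of 2.06 Å for O3-C7 and 2.46 Å for C7-Br5 in the transition structure. That settles the distances. Next the line-up. Across C7, I find an angle O3-C7-Br5 of 163° in the transition structure.

I turn to the bonds themselves. One note: GFN2-xTB gave the Wiberg bond orders and the charges. The two reacting bonds appear as O3-C7 with a bond order of 0.31 at the saddle point and C7-Br5 with a bond order of 0.51. And the third bond, the one between the ring and the oxygen? Here I read C9-O3 with a bond order of 1.39.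

Which way does the electron density go? The substrate has given up charge at the transition state, and the bromoethane has taken up charge at the transition state.

Only the energy is left. The coordinates and energies stem from OrbMol v2, a neural network potential. I keep one convention: barriers start from the partners' complex, as gas-phase electronic energy, where nothing else is named. This step asks for a barrier of 14.6 kcal/mol. The path was followed from a single initial conformer. The potential approximates ωB97M-V in def2-TZVPD.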